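`CC(C)O[C@H:5]1[CH:8]=[CH:4][O:2]1`

Bonds to track, for later me: O2-C5, O2-C4, C8-C5 and C4-C8, all in `CC(C)O[C@H:5]1[CH:8]=[CH:4][O:2]1>>CC(C)O/[CH:5]=[CH:8]/[CH:4]=[O:2]`. The ring of the reactant has four atoms. C5 carries the isopropoxy group. O2-C5 breaks. O2-C4 rises to a double bond. C8-C5 rises to a double bond. C4-C8 drops to a single bond. What comes out is an open chain, with the isopropoxy group at one end and an aldehyde at the other. As drawn, from left to right, this step is a four-electron ring opening of a 2H-oxete.

How high is the saddle point on the way there? When someone quotes "the barrier" of this one saddle point, which number do they mean? And where does the path end?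

Baseline for these notes: energies are given in electronic energy at ωB97M-V/def2-TZVP//B3LYP-D3(BJ)/def2-SVP in the gas phase, unless something else is named, and a barrier is counted from the reactant at its lowest located minimum. For the bare electronic energy, the calculation gives a barrier in electronic energy above the reactant at its lowest located minimum at ωB97M-V/def2-TZVP//B3LYP-D3(BJ)/def2-SVP in the gas phase that comes to 11.9 kcal/mol. That is my starting number, and now I go through the other kinds one at a time.

Zero-point energy comes next, and with it the saddle point stands at a barrier in electronic energy with zero-point energy above the reactant at its lowest located minimum at ωB97M-V/def2-TZVP//B3LYP-D3(BJ)/def2-SVP in the gas phase that comes to 10.7 kcal/mol. Seen as a shift, going from electronic energy to electronic energy with zero-point energy at B3LYP-D3(BJ)/def2-SVP in the gas phase lowers the barrier, counted from the reactant at its lowest located minimum, by 1.2 kcal/mol. Enthalpy is the next kind along, with a barrier in enthalpy above the reactant at its lowest located minimum at ωB97M-V/def2-TZVP//B3LYP-D3(BJ)/def2-SVP in the gas phase that comes to 10.7 kcal/mol. Harmonic free energy comes after that, and I note a barrier in free energy (harmonic, 1 atm) above the reactant at its lowest located minimum at ωB97M-V/def2-TZVP//B3LYP-D3(BJ)/def2-SVP in the gas phase that comes to 10.0 kcal/mol. Written as a shift again, going from electronic energy to free energy (harmonic, 1 atm) at B3LYP-D3(BJ)/def2-SVP in the gas phase lowers the barrier, counted from the reactant at its lowest located minimum, by 1.9 kcal/mol.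

Low modes after Grimme means that each vibration's entropy lies between that of a harmonic oscillator and that of a free rotor, the softer the vibration the closer to the rotor, while zero-point energy and enthalpy stay harmonic. With that treatment the calculation arrives at a barrier in free energy (low modes after Grimme, 1 atm) above the reactant at its lowest located minimum at ωB97M-V/def2-TZVP//B3LYP-D3(BJ)/def2-SVP in the gas phase that comes to 10.4 kcal/mol.

The standard state is the last item on my list. Switching it, the harmonic treatment gives a barrier in free energy (harmonic, 1 M) above the reactant at its lowest located minimum at ωB97M-V/def2-TZVP//B3LYP-D3(BJ)/def2-SVP in the gas phase that comes to 10.0 kcal/mol. For the Grimme treatment, the entry is a barrier in free energy (low modes after Grimme, 1 M) above the reactant at its lowest located minimum at ωB97M-V/def2-TZVP//B3LYP-D3(BJ)/def2-SVP in the gas phase that comes to 10.4 kcal/mol.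

Now the end of the path. The opening has a -30.9 kcal/mol reaction energy in electronic energy between the minima at the two ends of the path at B3LYP-D3(BJ)/def2-SVP in the gas phase. It also has a -25.9 kcal/mol reaction energy in electronic energy between the minima at the two ends of the path at ωB97M-V/def2-TZVP//B3LYP-D3(BJ)/def2-SVP in the gas phase.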